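Let us put the first molecule on the board: `CC[S@@+:1]([CH2:4][CH3:3])[CH-:2]c1ccc([N+](=O)[O-])cc1`. S1 carries a formal plus charge and two ethyl groups. Its neighbour C2 carries a formal minus charge and a 4-nitrophenyl ring. The second molecule, `CC[S@+:1]([CH2:4][CH3:3])[CH-:2]c1c(F)c(F)c(F)c(F)c1F`, differs in that ring alone: here C2 bears a pentafluorophenyl ring. Now we draw the step itself, taking the 4-nitrophenyl member: `CC[S@@+:1]([CH2:4][CH3:3])[CH-:2]c1ccc([N+](=O)[O-])cc1>>[CH2:3]=[CH2:4].CC[S:1][CH2:2]c1ccc([N+](=O)[O-])cc1`. We read the changes off the drawing. H3-C2 forms, H3-C3 breaks and C4-S1 breaks, while C3-C4 rises to a double bond. Ethylene leaves, and a neutral sulfide stays behind. The ring we vary sits directly on C2, an atom that gains a bond, and the ring itself changes no bond.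

The forecaster reasoned that C2 would act as the base. It reasoned that a C2 with its charge spread into the ring would be less willing to take H3. The para nitro group was thought to draw the lone pair of C2 directly onto itself and leave a weak base. The forecaster thought that the five fluorines would pull mainly by induction. The para fluorine was expected to push some density back into the ring. The two ortho fluorines were expected to twist C2 out of full conjugation. The forecaster concluded that the pentafluorophenyl member would be the more basic carbanion and would have the lower barrier. It guessed a size for the gap as well.

What follows is electronic energy at ωB97M-V/def2-TZVP on geometries from B3LYP-D3(BJ)/def2-SVP in the gas phase wherever nothing else is named, with each barrier counted from the reactant at its lowest located minimum. As for the two barriers, the blind forecast that the pentafluorophenyl member would have the lower barrier holds: the barrier in electronic energy above the reactant at its lowest located minimum at ωB97M-V/def2-TZVP//B3LYP-D3(BJ)/def2-SVP in the gas phase for the 4-nitrophenyl member, 26.0 kcal/mol, is higher than that for the pentafluorophenyl member, 23.1 kcal/mol. Between the two members, the barrier in electronic energy above the reactant at its lowest located minimum at ωB97M-V/def2-TZVP//B3LYP-D3(BJ)/def2-SVP in the gas phase of the 4-nitrophenyl member lies 2.9 kcal/mol above that of the pentafluorophenyl member. The blind forecast of 3.0 kcal/mol for the gap by which the pentafluorophenyl member would lie below the other, both barriers taken in electronic energy above the reactant at its lowest located minimum at ωB97M-V/def2-TZVP//B3LYP-D3(BJ)/def2-SVP in the gas phase, came out 0.1 kcal/mol too large, which counts as a hit.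

Now we look inside each transition state. By bond order is meant the Wiberg bond order in the IAO basis, by charge the IAO charge, at B3LYP-D3(BJ)/def2-SVP. We begin with the two bonds to H3, the atom passing to C2, which bears the ring. At the transition state of the 4-nitrophenyl member, H3-C3 and H3-C2 are about equally far along, and H3-C3 and H3-C2 are about equally far along at the transition state of the pentafluorophenyl member. Then we ask about C4-S1. At the transition state of the 4-nitrophenyl member, C4-S1 is further along than H3-C2, and C4-S1 is further along than H3-C3 at the transition state of the 4-nitrophenyl member. C4-S1 is further along than H3-C2 at the transition state of the pentafluorophenyl member, and at the transition state of the pentafluorophenyl member, C4-S1 is further along than H3-C3. Along the path, the transition state is central in both members. The two members are about the same in the mean share of their change in bond order that the three forming and breaking bonds have made, the charge on H3, the charge on C3, the charge on C4 and the synchronicity, all at the transition state.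

We turn to the two atoms at the heart of the ring's neighbourhood. On C2, the charge on C2 at the transition state of the 4-nitrophenyl member, -0.40 e, is more positive than that at the transition state of the pentafluorophenyl member, -0.43 e. On S1, the charge on S1 at the transition state of the 4-nitrophenyl member, 0.36 e, is more negative than that at the transition state of the pentafluorophenyl member, 0.39 e. The step ends at ethylene and the sulfide, and there the reaction energy in electronic energy between the separate, relaxed molecules of the two sides at ωB97M-V/def2-TZVP//B3LYP-D3(BJ)/def2-SVP in the gas phase for the pentafluorophenyl member, -18.3 kcal/mol, is lower than that for the 4-nitrophenyl member, -15.1 kcal/mol. Finally, the barrier in electronic energy above the reactant at its lowest located minimum at B3LYP-D3(BJ)/def2-SVP in the gas phase for the pentafluorophenyl member, 13.8 kcal/mol, is lower than that for the 4-nitrophenyl member, 16.6 kcal/mol.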